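On both sides of this step every bond stays in place, and start and end are the same molecule, drawn here once: `[C:3](C)(C)(C)[N:6]1[CH2:7][CH2:4][N:2]([CH2:1][CH2:5]1)C(c1ccc(cc1)-c1nc(-c2ccc(C(F)(F)F)cc2)c(nc1)N)=O`

The motion is a piperazine ring moving out of its chair.

The ring runs N2-C4, C4-C7, C7-N6, N6-C5, C5-C1 and C1-N2, with the nitrogens N2 and N6 facing each other across it and a methylene carbon at each of the remaining positions. N6 carries a tert-butyl group through C3. N2 carries a carbonyl group, which makes it an amide nitrogen, and that carbonyl leads to a benzene ring bearing a pyrazine with an amino group and a trifluoromethylphenyl group. These substituents sit at opposite ends of the ring and ride on it as it folds.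

Behind energies and structures stands OrbMol v2 (a neural network potential).

The drawing leaves several questions open. Which way does C3 point in the starting chair? What shape does the ring reach? Does N6 keep its geometry along the way, and does the amide nitrogen N2 do likewise? What does the step cost?

The chair is the one in which C3 on N6 is equatorial. From the chair the ring moves to a boat-like form.

The potential was trained to match ωB97M-V/def2-TZVPD.

The sum of the three bond angles at N6 moves from about 340° through 337° in the transition state to about 340°. The sum of the three bond angles at N2 reads 359° in the transition state, against about 355° in the chair and about 355° in the boat-like form.

Gas-phase electronic energy is meant, counted from the first minimum.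

The ring crosses a barrier of 8.2 kcal/mol.

One starting conformer underlies the barrier.

The end lies 5.8 kcal/mol above the start, and the boat-like form faces a return barrier of 2.4 kcal/mol.

The step stops before the other chair, which was not computed.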